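In `c1ccc([C:2]#[N+:1][S-:3])cc1` a phenyl ring sits on C2, and C2 is joined by a triple bond to N1, which carries the formal positive charge; S3, bound to N1 alone, carries the formal negative charge. In `CN(C)C(=O)[CH:4]=[CH2:6]` the dimethylamide group sits on C4, its carbonyl carbon bound directly to that atom, and C4 is joined by a double bond to C6, a methylene end. C4 bears one hydrogen, C6 two. The product as drawn is `CN(C)C(=O)[C@@H:4]1[S:3][N:1]=[C:2](c2ccccc2)[CH2:6]1`, in which S3, N1, C2, C6 and C4 stand in one ring; the phenyl ring remains on C2, the dimethylamide group remains on C4, and the formal charges are gone. S3 is bound to N1 and C4 there, and C6 lies between C2 and C4. C4 is drawn as a stereocentre.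

The step drawn here, read from left to right, is a 1,3-dipolar cycloaddition of a nitrile sulfide to an alkene.

As drawn, two bonds form, C2-C6 and S3-C4. C6-C4 drops to a single bond. C2-N1, triple on the left, stands double on the right. The path has a single stage.

Energies and positions along the path are the calculation's to supply, and two conventions apply to them. Unless something else is named, an energy here is an electronic energy at B3LYP-D3(BJ)/def2-SVP in the gas phase and a barrier is counted from the complex of the two partners. By bond order is meant the Wiberg bond order in the IAO basis, by charge the IAO charge.

Where along the path does the transition state lie? The transition state comes at 34% of the stretch of the path in which the bonds change. The atoms to watch at the transition state are C2 and C6, and S3 and C4: once 34% of the stretch of the path in which the bonds change lies behind, the electronic energy at B3LYP-D3(BJ)/def2-SVP in the gas phase has come to 13.8 kcal/mol above the complex of the two partners; C2-C6 measures 2.23 Å (bond order 0.28), S3-C4 measures 2.83 Å (0.20).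

How high is the barrier? The calculation gives a barrier of 13.8 kcal/mol above the complex of the two partners, in electronic energy at B3LYP-D3(BJ)/def2-SVP in the gas phase. Beside it stands a barrier of 16.3 kcal/mol above the complex of the two partners, in electronic energy at ωB97M-V/def2-TZVP//B3LYP-D3(BJ)/def2-SVP in the gas phase.

How far have the bond changes come at the transition state? Judged by how far the bond changes have come at the transition state, 25% on average (under 40% early, over 60% late), the transition state is early; the per cent of the stretch says where it lies on the way, which is another measure.

The shape of the transition state is s-cis: the non-reacting carbonyl group on C4 has its oxygen on the same side of its bond to C4 as the double bond C6-C4.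

C2-C6 and S3-C4 are the bonds to look at next: once 98% of the stretch of the path in which the bonds change lies behind, the electronic energy at B3LYP-D3(BJ)/def2-SVP in the gas phase has come to 25.3 kcal/mol below the complex of the two partners; C2-C6 measures 1.54 Å (bond order 0.97), S3-C4 measures 2.10 Å (0.83).

From the point at 98% of that stretch the energy has 7.0 kcal/mol yet to fall to the minimum at the product end of the path. The calculation finds a reaction energy that comes to -32.3 kcal/mol between the minima at the two ends of the path, in electronic energy at B3LYP-D3(BJ)/def2-SVP in the gas phase. This step's reaction energy is better taken from ωB97M-V/def2-TZVP, which on the same geometries gives -42.2 kcal/mol.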